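Start with the groups that sit on the reacting atoms in `[N-:6]=[N+:7]=[O:8].O=C1C=CC(=O)N1C[CH:1]=[CH2:5]>>O=C1C=CC(=O)N1C[C@H:1]1[O:8][N:7]=[N:6][CH2:5]1`. The step drawn here, read from left to right, is a 1,3-dipolar cycloaddition of nitrous oxide to an alkene. In nitrous oxide you have a bare chain of N6, N7 and O8: N6 carries the formal negative charge, N7 the formal positive charge, and O8 is doubly bonded to N7. And the alkene? C1 bears one hydrogen and a methylene group, and that methylene links it to the nitrogen of a cyclic imide, whose two carbonyl groups flank that nitrogen. C5 is a plain methylene end with two hydrogens. Which bonds change? O8-C1 forms and N6-C5 forms, while C1-C5 drops to a single bond and O8-N7 drops to a single bond. At the saddle point the reacting atoms form a ring of five atoms. What is new in the product? A ring runs through C1, O8, N7, N6 and C5, and the formal charges of nitrous oxide are gone. C1 is now a stereocentre, drawn with one configuration. Barriers from the separated molecules, in electronic energy, in the gas phase, on geometries optimised at B3LYP-D3(BJ)/def2-SVP. Between B3LYP-D3(BJ)/def2-SVP and B3LYP-D3(BJ)/def2-TZVP this step's barrier moves by +3.6 kcal/mol: from 21.7 kcal/mol to 25.3 kcal/mol. Among the 79 steps of its class computed alike the median move is +3.5 kcal/mol; between +3.0 kcal/mol and +4.1 kcal/mol lie eight of ten: this step lies inside that span. What carries over to a next step computed alike is the barrier at B3LYP-D3(BJ)/def2-SVP plus the class's median, with an allowance of 0.6 kcal/mol, as an estimate of the barrier at B3LYP-D3(BJ)/def2-TZVP: eight of ten or more of the counted steps lay inside. Taken as it is, this step's barrier at B3LYP-D3(BJ)/def2-SVP misses the one at B3LYP-D3(BJ)/def2-TZVP by 3.6 kcal/mol; with the median added the sum reads 25.2 kcal/mol and misses by 0.1 kcal/mol: within the allowance. This step is one of the 79 steps counted.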